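Start with me at the reactant end of the path, before any bond has started to change. You have two molecules there, the boron compound `CO[B:9](OC)[CH2:8]/[CH:7]=[CH:5]/C` and the aldehyde `FC(F)[CH:2]=[O:1]`. At the other end of the path stands `CO[B:9](OC)[O:1][C@@H:2](C(F)F)[C@@H:5](C)[CH:7]=[CH2:8]`. The step drawn here, read from left to right, is an allylboration of an aldehyde.

What are you looking at in the boron compound? Read it from the boron outward. B9 carries two methoxy groups and one carbon, the methylene C8. C8 is joined to C7, C7 is double-bonded to C5, and C5 carries a methyl group and one hydrogen. You therefore have a chain of three carbons, C8, C7 and C5, with boron on one end and a methyl group on the other.

And the aldehyde? O1 is double-bonded to C2, and C2 carries one hydrogen and a difluoromethyl group. Look closely at where the fluorine atoms are: both sit on the neighbour of C2, and C2 itself bears none.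

Which bonds change on the way across? Two form: C5-C2 joins the chain to the aldehyde carbon, and B9-O1 joins the boron to the aldehyde oxygen. One breaks: C8-B9. Three others change their order. C5-C7 drops to a single bond, C7-C8 rises to a double bond, and O1-C2 drops to a single bond.

Now read the product atom by atom. What has become of the boron? B9 keeps its two methoxy groups and has exchanged C8 for O1, and so it ends up bound to three oxygens. C8 is now a methylene end, double-bonded to C7, with no boron on it. C2 bears its hydrogen, its difluoromethyl group, O1 and C5. C5 bears its methyl group, its hydrogen, C2 and C7. These two neighbouring carbons, C2 and C5, are each drawn with a defined configuration.

What shape do the reacting atoms take between the two ends? At the saddle point they form a ring of six atoms, and that ring is a chair. Walk round it: O1 to C2, C2 to C5, C5 to C7, C7 to C8, C8 to B9, and B9 back to O1. Each of those six links is one of the bonds you have just listed.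

A bond's progress is the share made of its change in Wiberg bond order from end to end of the path; the energies, electronic, in the gas phase, at B3LYP-D3(BJ)/def2-SVP, count from the complex of the two partners. The step has a barrier of 8.9 kcal/mol and a reaction energy of -37.2 kcal/mol. At the saddle point C5-C2 measures 2.37 Å (bond order 0.23), B9-O1 measures 1.68 Å (bond order 0.54) and C8-B9 measures 1.69 Å (bond order 0.75). At the saddle point the three forming and breaking bonds have come 30% of their way on the mean; its class, 67 steps computed alike, has a median of 38%, with eight of ten from 29% to 45%: this step lies at the lower edge of that span. Cut in two at their median reaction energy, -36.4 kcal/mol, these steps part so: the more downhill half has its saddle points at a median of 34%, the other half at 43%: in this class the bonds have come less far at the saddle points of the more downhill steps; this step is of the more downhill half. Over 87 classes computed alike the classes' saddle points lie at a median of 27% in the most downhill third of the classes, by their median reaction energies (-107.9 kcal/mol to -31.5 kcal/mol), of 39% in the middle third and of 51% in the third at the uphill end (-9.5 kcal/mol to +39.7 kcal/mol); this step's class, at -36.4 kcal/mol, stands in the first third; for related steps textbooks know this direction, the more downhill the earlier the saddle point, as the Hammond postulate.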